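`O=[S:9]1(=O)[CH2:4][C:5](c2cccc(Cl)c2)=[C:1](C(F)(F)F)[CH2:7]1`

As a chemist I look first at what hangs on the ring. The sulfone sulfur S9 is held by two methylene carbons, C4 and C7. The chlorophenyl ring sits on C5 and the trifluoromethyl group on C1, and those two carbons share the ring double bond. Each of them is next to a methylene carbon, one atom away from sulfur. The reaction as drawn is `O=[S:9]1(=O)[CH2:4][C:5](c2cccc(Cl)c2)=[C:1](C(F)(F)F)[CH2:7]1>>O=[S:9]=O.FC(F)(F)[C:1]([C:5](c1cccc(Cl)c1)=[CH2:4])=[CH2:7]`. As drawn, from left to right, this step is a cheletropic loss of sulfur dioxide from a 3-sulfolene to a diene. Two bonds break, C4-S9 and C7-S9. C4-C5 and C1-C7 each rise to a double bond, and C5-C1 drops to a single bond.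

The forecaster reasoned that the two groups stand clear of the bonds to sulfur and should do little to the barrier. Opening the ring should ease the contact between the two neighbouring groups, and that should trim the barrier and the reaction energy a little. The forecaster judged that breaking two bonds to sulfur would cost a great deal, while the release of sulfur dioxide should pay some of that back. The forecaster concluded that the barrier would be attainable and that the reaction would run uphill.

How high is that climb, then? Barriers are counted from the reactant at its lowest located minimum; unless something else is named they are given in electronic energy, in the gas phase, at ωB97M-V/def2-TZVP//B3LYP-D3(BJ)/def2-SVP. The calculation arrives at a barrier in electronic energy above the reactant at its lowest located minimum at ωB97M-V/def2-TZVP//B3LYP-D3(BJ)/def2-SVP in the gas phase that comes to 34.2 kcal/mol. The blind forecast of 33.0 kcal/mol for the barrier in electronic energy above the reactant at its lowest located minimum at ωB97M-V/def2-TZVP//B3LYP-D3(BJ)/def2-SVP in the gas phase came out 1.2 kcal/mol too low, which counts as a hit.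

Now the same saddle point in other kinds of energy, beginning from the bare electronic number. Zero-point energy is the vibrational energy a molecule keeps even at absolute zero. With that term included, the figure becomes a barrier in electronic energy with zero-point energy above the reactant at its lowest located minimum at ωB97M-V/def2-TZVP//B3LYP-D3(BJ)/def2-SVP in the gas phase that comes to 32.2 kcal/mol. Enthalpy brings a barrier in enthalpy above the reactant at its lowest located minimum at ωB97M-V/def2-TZVP//B3LYP-D3(BJ)/def2-SVP in the gas phase that comes to 32.5 kcal/mol. Free energy gives a barrier in free energy (harmonic, 1 atm) above the reactant at its lowest located minimum at ωB97M-V/def2-TZVP//B3LYP-D3(BJ)/def2-SVP in the gas phase that comes to 31.7 kcal/mol. The other standard state has a barrier in free energy (harmonic, 1 M) above the reactant at its lowest located minimum at ωB97M-V/def2-TZVP//B3LYP-D3(BJ)/def2-SVP in the gas phase that comes to 31.7 kcal/mol. The low modes after Grimme give a barrier in free energy (low modes after Grimme, 1 atm) above the reactant at its lowest located minimum at ωB97M-V/def2-TZVP//B3LYP-D3(BJ)/def2-SVP in the gas phase that comes to 31.9 kcal/mol. With the other standard state, that treatment gives a barrier in free energy (low modes after Grimme, 1 M) above the reactant at its lowest located minimum at ωB97M-V/def2-TZVP//B3LYP-D3(BJ)/def2-SVP in the gas phase that comes to 31.9 kcal/mol.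

The structures can stay put while the method changes. Keeping the structures of the saddle point and of the minima on both sides as B3LYP-D3(BJ)/def2-SVP gave them, the barrier in electronic energy above the reactant at its lowest located minimum in the gas phase is 20.0 kcal/mol at B3LYP-D3(BJ)/def2-SVP, 30.3 kcal/mol at M06-2X/6-31G(d), 32.3 kcal/mol at M06-2X/def2-TZVP and 34.2 kcal/mol at ωB97M-V/def2-TZVP. Read as a shift, set against B3LYP-D3(BJ)/def2-SVP, M06-2X/6-31G(d)//B3LYP-D3(BJ)/def2-SVP raises the barrier, counted from the reactant at its lowest located minimum, by 10.3 kcal/mol, both in electronic energy in the gas phase. Likewise, set against B3LYP-D3(BJ)/def2-SVP, M06-2X/def2-TZVP//B3LYP-D3(BJ)/def2-SVP raises the barrier, counted from the reactant at its lowest located minimum, by 12.3 kcal/mol, both in electronic energy in the gas phase.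

Last comes where the step leads. The path ends with a 12.2 kcal/mol reaction energy in electronic energy between the minima at the two ends of the path at ωB97M-V/def2-TZVP//B3LYP-D3(BJ)/def2-SVP in the gas phase. The calculation also has a 0.4 kcal/mol reaction energy in electronic energy between the minima at the two ends of the path at B3LYP-D3(BJ)/def2-SVP in the gas phase. The fragments come to a 16.2 kcal/mol reaction energy in electronic energy between the separate, relaxed molecules of the two sides at ωB97M-V/def2-TZVP//B3LYP-D3(BJ)/def2-SVP in the gas phase. The blind forecast of 12.0 kcal/mol for the reaction energy in electronic energy between the separate, relaxed molecules of the two sides at ωB97M-V/def2-TZVP//B3LYP-D3(BJ)/def2-SVP in the gas phase came out 4.2 kcal/mol too low.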